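`C[Se@@:1](=[O:7])[CH2:5]/[CH:6]=[CH:3]/c1ccccc1Cl`

Take C3-O7, the bond to be made, and C5-Se1, the bond to be broken, and find both in the reaction as drawn: `C[Se@@:1](=[O:7])[CH2:5]/[CH:6]=[CH:3]/c1ccccc1Cl>>C[Se:1][O:7][C@H:3](c1ccccc1Cl)[CH:6]=[CH2:5]`. As drawn, from left to right, this step is a [2,3]-sigmatropic rearrangement of an allylic sulfoxide or selenoxide (the Mislow-Evans type).

What is the reactant? It is one molecule with no formal charge. Se1 carries a methyl group, the doubly bonded oxygen O7 and the methylene carbon C5, and it is drawn as a stereocentre. From C5 the chain runs on to C6 and C3, and C3-C6 is a double bond, drawn trans. C3 bears one hydrogen and a benzene ring, and on that ring a chlorine stands ortho to the carbon joined to C3.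

Where do the two ends of this system meet? O7 and C3 have no bond between them in the reactant: O7 sits on Se1, and C3 stands at the far end of the chain, with C5 and C6 between it and Se1. At the saddle point the reacting atoms Se1, C5, C6, C3 and O7 form a ring of five atoms.

What else has to change? C6-C5 rises to a double bond, C3-C6 drops to a single bond, and Se1-O7 drops to a single bond. The methyl group, the benzene ring and its chlorine take part in none of these changes.

And the product? C3 now bears O7, and it is drawn as a stereocentre. Se1 keeps the methyl group and O7 as its two neighbours, and C5 is now a methylene end on a double bond.

Both barriers count from the reactant at its lowest located minimum, at B3LYP-D3(BJ)/def2-SVP in the gas phase, with geometries and harmonic frequencies of that level; in this class one molecule passes through the saddle point. Vibrations keep half a quantum each even at absolute zero: the zero-point energy; its change on the way to the saddle point goes into the barrier. This reaction's barrier: 8.1 kcal/mol in electronic energy, 7.3 kcal/mol with zero-point energy; the correction is -0.8 kcal/mol. Over 114 counted reactions of the class: a median of -0.7 kcal/mol, -1.0 kcal/mol to -0.5 kcal/mol for four in five. Taking 0.7 kcal/mol off the electronic barrier of each of these reactions gave the one with zero-point energy to within 0.3 kcal/mol in at least four cases in five: the margin to keep. 8.1 kcal/mol less 0.7 kcal/mol leaves 7.4 kcal/mol; computed: 7.3 kcal/mol; the gap, 0.1 kcal/mol, lies inside the margin. With the geometries unchanged, a better level, ωB97M-V/def2-TZVP, gives this step an electronic barrier of 17.2 kcal/mol.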